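I start at the reactant end, with every bond as drawn on the left. The reaction is `COc1cccc(C[S@@H+:4][Si-:3](C)C)c1>>COc1cccc(C[S:4][SiH:3](C)C)c1`. As drawn, from left to right, this step is a shift of a hydrogen from sulfur to silicon in the Lewis adduct of a silylene with a single thiol molecule, the second half of the insertion into the S-H bond, computed in the gas phase.

I read the left side atom by atom. S4 has three bonds: to H4, to Si3 and to a methylene carbon. That methylene carbon links S4 to a six-membered aromatic ring. The ring also carries a methoxy group. S4 bears a formal plus charge. Si3 bears a formal minus charge. Si3 has three bonds: to S4 and to two methyl carbons. The two formal charges cancel, so the molecule as drawn is neutral.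

Now the right side. The formal charges are gone. S4 has two bonds, to the methylene carbon and to Si3. Si3 has four bonds: to S4, to the two methyl carbons and to the former H4. The ring and its methoxy group are drawn alike on both sides. I commit to this reading: Si3-H4 forms and S4-H4 breaks. H4 is the atom that moves.

I fix my terms now. For the numbers, unless something else is named, an energy here is an electronic energy at B3LYP-D3(BJ)/def2-SVP in the gas phase and a barrier is counted from the minimum at the reactant end of the path. For the bonds, by bond order is meant the Wiberg bond order in the IAO basis.

I take H4 and its two partners, S4 and Si3, and look at them at the opening of the stretch. The point at 1% of the stretch of the path in which the bonds change has an electronic energy at B3LYP-D3(BJ)/def2-SVP in the gas phase of 7.1 kcal/mol above the minimum at the reactant end of the path, with 2.41 Å for Si3-H4 (bond order 0.05), 1.36 Å for S4-H4 (0.92).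

I have a start. Where does the transition state lie? The transition state comes at 67% of the stretch of the path in which the bonds change.

How do I grade that place? Early or late is judged here by the bond orders: on average the two forming and breaking bonds have come 57% of their way at the transition state (early under 40%, late over 60%), which makes it central; the place on the way, in per cent of the stretch, is a second measure.

What do Si3-H4 and S4-H4 show at the transition state? The point at 67% of the stretch of the path in which the bonds change has an electronic energy at B3LYP-D3(BJ)/def2-SVP in the gas phase of 9.9 kcal/mol above the minimum at the reactant end of the path, with 1.68 Å for Si3-H4 (bond order 0.53), 1.62 Å for S4-H4 (0.43).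

How high is the barrier? My answer from the calculation is a barrier of 9.9 kcal/mol at B3LYP-D3(BJ)/def2-SVP in the gas phase, in electronic energy, above the minimum at the reactant end of the path, and beside it stands a barrier of 14.2 kcal/mol at ωB97M-V/def2-TZVP//B3LYP-D3(BJ)/def2-SVP in the gas phase, in electronic energy, above the minimum at the reactant end of the path.

I note the shape of the whole. The path has a single stage.

On the descent I return to the two bonds at H4, Si3-H4 and S4-H4. The point at 98% of the stretch of the path in which the bonds change has an electronic energy at B3LYP-D3(BJ)/def2-SVP in the gas phase of 2.5 kcal/mol above the minimum at the reactant end of the path, with 1.51 Å for Si3-H4 (bond order 0.86), 2.08 Å for S4-H4 (0.10).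

At 98% of that stretch the path is not yet at its end: the energy there lies 56.9 kcal/mol above the minimum at the product end of the path. Overall the calculation gives a reaction energy of -54.4 kcal/mol at B3LYP-D3(BJ)/def2-SVP in the gas phase, in electronic energy, between the minima at the two ends of the path.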